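The forecaster thought first of an alkyl group changing hands inside one molecule. The reactant is `C/C(CC(C)C)=N/[C-]=[NH2+]` and the product is `C=C(C)/N=C(/N)C(C)C`; with labels on the reacting atoms the step is `C/[C:8](=[N:5]/[C-:1]=[NH2+])[CH2:9][CH:7](C)C>>C[C:8](/[N:5]=[C:1](/N)[CH:7](C)C)=[CH2:9]`. As drawn, C7 is the carbon that carries two methyl groups. In the reactant it is bonded to the methylene carbon C9, and C1 carries a formal negative charge next to a positively charged nitrogen. In the product C7 is bonded to C1, C9 is a terminal alkene carbon, and the formal charges are gone. Between the two drawings C7-C9 breaks and C7-C1 forms. C8-C9 and C1-N5 rise to double bonds, and C8-N5 and the bond from C1 to the terminal nitrogen drop to single bonds. The reacting atoms C1, N5, C8, C9 and C7 make up a ring of five at the transition state.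

The forecaster pictured C7 bridging C9 and C1 in that ring. It reasoned that a saturated secondary carbon spans two centres poorly, so that both partial bonds should be long. The forecaster argued that handing over such a carbon would cost a lot of bond breaking before the new bond paid anything back, and it expected a large barrier for that reason. The forecaster judged the charged reactant to be much less stable than the neutral product, which should pull the transition state toward the reactant side. It also thought that the old bond would have to give substantially before C1 could take hold of C7, so it guessed a central transition state. The breaking bond was expected to be stretched, and the forming bond was expected to be slightly longer than the breaking one.

Now to the geometry that the calculation gives. The saddle point shows 2.25 Å for C7-C9 and 2.40 Å for C7-C1 at the transition state. Distances alone do not tell how much bonding remains, and for that a convention is needed: the bond orders are of Wiberg's kind, in the IAO basis and the charges are IAO charges, at B3LYP-D3(BJ)/def2-SVP on the data set's geometries. For the two bonds to C7 the calculation gives a bond order of 0.44 for C7-C9 at the transition state and a bond order of 0.34 for C7-C1. On how much each has changed: C7-C9 has made 56% of its change in bond order, and C7-C1 has made 35% of its change in bond order. For the pair as a whole, the two forming and breaking bonds have made 45% of their change in bond order on average. Two of the other ring bonds show a bond order of 1.41 for C8-C9 and a bond order of 1.37 for C8-N5. The charges on the three carbons involved in the transfer come out as C7 with a charge of -0.09 e, C1 with a charge of 0.07 e and C9 with a charge of -0.32 e.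

The next question is how high the saddle point stands. A word on conventions: energies are given in electronic energy at B3LYP-D3/TZVP in the gas phase, unless something else is named, and a barrier is counted from the reactant as the data set optimised it on its own. The energies are the RGD1 data set's own, at B3LYP-D3/TZVP; the set assigned the saddle point to this reaction with a trained classifier and reports no path followed from it at a DFT level; bond orders and charges are ours, at B3LYP-D3(BJ)/def2-SVP on the data set's geometries. The data set lists this step in the opposite direction: the side told here as the reactant is the one that it lists as the product, and the barrier told here is counted from the data set's own energies of the saddle point and of that side. For the forward step the calculation gives a barrier in electronic energy at B3LYP-D3/TZVP in the gas phase (above the reactant as the data set optimised it on its own) that comes to 55.3 kcal/mol. Between the two sides it gives a reaction energy of -23.6 kcal/mol in electronic energy at B3LYP-D3/TZVP in the gas phase (between the molecules of the two sides, each as the data set optimised it on its own). For the way back it gives a reverse barrier in electronic energy at B3LYP-D3/TZVP in the gas phase (above the product as the data set optimised it on its own) that comes to 78.9 kcal/mol.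

That leaves the verdicts, item by item. On the barrier: the blind forecast of 35.0 kcal/mol for the barrier in electronic energy at B3LYP-D3/TZVP in the gas phase (above the reactant as the data set optimised it on its own) came out 20.3 kcal/mol too low. On the breaking bond: the blind forecast of 2.05 Å for C7-C9 at the transition state came out 0.20 Å too short. On the forming bond: the forecast of 2.25 Å for C7-C1 came out 0.15 Å too short, which counts as a hit. On the position of the saddle point: the blind forecast that the transition state would be central holds: this is a central transition state.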